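First thing to read off the drawing is what sits on and next to the reacting atoms: `C#CC(C)(C)[CH2:8][OH:3]>>C#CC(C)(C)[CH:8]=[O:3].[H][H]`. A class here gathers steps in which the same bonds change; in this step a hydrogen-hydrogen bond forms, a carbon-hydrogen bond breaks, a hydrogen-oxygen bond breaks and a carbon-oxygen single bond becomes a double bond; its fellow members are steps that start from one molecule, from two public data sets, recomputed here. The class takes in which changing bonds share an atom and leaves out all else in a structure; in size the members go up to 9 non-hydrogen atoms. The reactant is a primary alcohol that also carries a terminal alkyne. Note to self, go atom by atom here. The hydroxyl group sits on C8, a methylene carbon that carries H8, a second hydrogen with no label, and O3. O3 is bonded to C8 and H3. The remaining neighbour of C8 is a quaternary carbon, bonded to two methyl groups and to the ethynyl group. The molecule is neutral, and oxygen is its one heteroatom. H3 and H8 are the two hydrogens that leave, one from each end of the C8-O3 bond. The O3-H3 bond breaks, the C8-H8 bond breaks, and H3-H8 forms, which gives a free dihydrogen molecule. At the saddle point, C8, O3, H3 and H8 form a ring of four atoms. C8-O3 rises to a double bond. The organic product is an aldehyde: C8 now bears the unnamed hydrogen and the double bond to O3, and O3 bears no hydrogen. Geometries from B3LYP-D3(BJ)/def2-SVP; on them electronic energies in the gas phase, barriers from the minimum at the reactant end of the path. -0.6 kcal/mol: by so much this step's barrier moves from B3LYP/def2-SVP, 88.5 kcal/mol, to B3LYP-D3(BJ)/def2-SVP, 87.9 kcal/mol. That move has a median of -0.5 kcal/mol in its class (106 steps computed alike) and runs from -1.0 kcal/mol to -0.3 kcal/mol in eight of ten: this step lies inside that span. A small median move, -0.5 kcal/mol: the allowance is what to mind; for a next step of this class computed alike, add the class's median to its barrier at B3LYP/def2-SVP and allow 0.5 kcal/mol either way for the barrier at B3LYP-D3(BJ)/def2-SVP: eight of ten or more of the counted steps lay inside. 0.6 kcal/mol is this step's miss with nothing added, 0.1 kcal/mol its miss with the median added (88.5 kcal/mol gives 88.0 kcal/mol, against 87.9 kcal/mol at B3LYP-D3(BJ)/def2-SVP); the second is within the allowance. This step is itself among the 106 steps counted.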